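Which bonds have to be made and broken here, and between which labelled atoms? Read them off the reaction as drawn: `C[N-:2][N+:9]#[C:5]C(F)(F)F.CC[C:4]#[C:1]C>>CC[c:4]1[c:5](C(F)(F)F)[n:9][n:2](C)[c:1]1C`. As drawn, from left to right, this step is a 1,3-dipolar cycloaddition of a nitrile imine to an alkyne. What is each molecule? The one on the left is a chain of three reacting atoms, C5, N9 and N2. You find the trifluoromethyl group on C5, which is triply bonded to N9. N9 bears the formal positive charge, while N2 bears the formal negative charge and a methyl group. The other molecule is the alkyne, with a triple bond between C4 and C1; C4 carries an ethyl group and C1 a methyl group. What has to be made? C5-C4 forms, and N2-C1 forms: two new bonds. What has to be broken? No drawn link between these atoms comes apart. C5-N9 and C4-C1, each triple on the left, are ring bonds on the right. The product is a five-membered ring, running C4, C5, N9, N2, C1 and back to C4, and N9 is the one ring atom with no substituent.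

A barrier is counted from the separated molecules; a solvent model enters by single points alone, on the geometries optimised in the gas phase; the barriers told here are electronic energies, all at B3LYP-D3(BJ)/def2-SVP. This step's barrier is 5.0 kcal/mol in the gas phase and 6.4 kcal/mol in a conductor-like polarizable continuum model of toluene; the shift with the change of medium is +1.4 kcal/mol. Across the 341 steps counted in this class, the median shift of the barrier is +1.2 kcal/mol; eight of ten lie between +0.8 kcal/mol and +1.7 kcal/mol; this step is one of the counted; it lies within that span. For a further step that belongs to this class, the class's rule gives that step's barrier in the conductor-like model of toluene as the one in the gas phase plus 1.2 kcal/mol, in most cases within 0.5 kcal/mol, the span's greatest distance from the median; no error of a continuum model is in that margin, only the spread of the shift. This step's barrier by the rule is 5.0 kcal/mol plus 1.2 kcal/mol, which is 6.2 kcal/mol; computed in the conductor-like model of toluene, the barrier is 6.4 kcal/mol, and that leaves 0.2 kcal/mol, inside the margin; with nothing added the gap would be 1.4 kcal/mol.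

How often such an estimate holds was counted on some computed cases of the class; for further cases it may hold less often.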